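Bonds to break in `C[C:5]1=[C:6](C2CCC2)[CH2:1][C:7](=O)[O:2][CH2:4]1>>C[C:5]([C:6](C1CCC1)=[CH2:1])=[CH2:4].O=[C:7]=[O:2]`: C1-C7 and C4-O2. As drawn, from left to right, this step is a retro-hetero-Diels-Alder loss of carbon dioxide from a 3,6-dihydro-2-pyranone to a diene. The reactant is a six-membered ring of five carbons and one oxygen, read as C5, C6, C1, C7, O2, C4 and back to C5. C5 and C6 share the ring's carbon-carbon double bond; C5 carries a methyl group and C6 a cyclobutyl group. C1 is a methylene between C6 and C7. C4 is a methylene between C5 and O2. C7 is the carbonyl carbon, bearing its exocyclic oxygen and the ring oxygen O2. The ring comes apart into two molecules. One is carbon dioxide, made of C7, O2 and the carbonyl oxygen, and there O2-C7 rises to a double bond. The other is the open-chain diene, with the carbon backbone C1, C6, C5, C4. In it C1-C6 rises to a double bond, C5-C4 rises to a double bond, and C6-C5 drops to a single bond. The level is B3LYP-D3(BJ)/def2-SVP throughout, and the kind of energy is electronic; every barrier is taken from the reactant at its lowest located minimum; every structure stays as optimised in the gas phase; a solvent model changes the energy alone. In a conductor-like polarizable continuum model of acetonitrile this step's barrier is 35.0 kcal/mol; in the SMD (solvation model based on density) continuum model of acetonitrile it is 36.0 kcal/mol, and the shift is +1.0 kcal/mol. Taking the 493 counted steps of the class together, a median shift of +0.7 kcal/mol is found, and a span of +0.3 kcal/mol to +1.1 kcal/mol for eight of ten; this step is one of the counted; it lies within that span. Should a further step of the class come up, its barrier in the conductor-like model of acetonitrile plus 0.7 kcal/mol stands for the one in the SMD model of acetonitrile, in most cases within 0.4 kcal/mol, the span's greatest distance from the median; no error of a continuum model is in that margin, only the spread of the shift; the margin of this class is larger than half of its median shift (0.4 kcal/mol against 0.7 kcal/mol): in eight of ten counted steps the barrier shifts the same way, by +0.3 kcal/mol at one end and +1.1 kcal/mol at the other. Taking this step as the case, 35.0 kcal/mol plus 0.7 kcal/mol is 35.7 kcal/mol; the barrier computed in the SMD model of acetonitrile is 36.0 kcal/mol, so that 0.3 kcal/mol lies between the two, inside the margin; had nothing been added, 1.0 kcal/mol would lie between the two.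

How often such an estimate holds was counted on some computed cases of the class; for further cases it may hold less often.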